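Start with what the drawing settles. In `[O-:8][N+:1]#[C:3]c1cccc(Cl)c1` C3 carries a phenyl ring with chlorine at the meta position, and C3 is joined to N1, which carries O8. In `[CH:6]#[C:7]C` C7 carries the methyl group and C6 carries a hydrogen. The whole change is `Clc1cccc([C:3]#[N+:1][O-:8])c1.C[C:7]#[CH:6]>>C[c:7]1[c:3](-c2cccc(Cl)c2)[n:1][o:8][cH:6]1`. As drawn, from left to right, this step is a 1,3-dipolar cycloaddition of a nitrile oxide to an alkyne. Two bonds form, C3-C7 and O8-C6. The product `C[c:7]1[cH:6][o:8][n:1][c:3]1-c1cccc(Cl)c1` holds a ring of five atoms, with the methyl-bearing C7 beside the aryl-bearing C3.

What would a forecaster make of this orientation? The forecaster reasoned that this pairing would pay a penalty from the methyl group beside the aryl-bearing C3. It reasoned that conjugation of the aryl ring with the dipole would raise the barrier a little, and that the methyl group would help by raising the occupied orbital of the alkyne. The forecaster reasoned that two pi bonds would be traded for two sigma bonds and a new heterocycle, and that this orientation would cost the product only a little.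

What has to be fixed before any barrier means something? Here the level is ωB97M-V/def2-TZVP//B3LYP-D3(BJ)/def2-SVP in the gas phase, energies are told in electronic energy and a barrier is measured from the separated molecules, save where something else is named. The calculation gives a barrier of 16.8 kcal/mol in electronic energy above the separated molecules at ωB97M-V/def2-TZVP//B3LYP-D3(BJ)/def2-SVP in the gas phase. The blind forecast of 14.5 kcal/mol for the barrier in electronic energy above the separated molecules at ωB97M-V/def2-TZVP//B3LYP-D3(BJ)/def2-SVP in the gas phase turned out 2.3 kcal/mol too low.

But must the count begin with the separated molecules? The two partners also form a complex, and counted from it the saddle point stands at a barrier of 21.5 kcal/mol in electronic energy above the complex of the two partners at ωB97M-V/def2-TZVP//B3LYP-D3(BJ)/def2-SVP in the gas phase. How far apart do the two zeros lie at the level of the geometries? Counted from the complex of the two partners the barrier in electronic energy at B3LYP-D3(BJ)/def2-SVP in the gas phase is 7.2 kcal/mol higher than counted from the separated molecules. Keep basis-set superposition in mind: with a double-zeta basis, partners that sit close use each other's basis functions, so the complex and the saddle point both come out a few kcal/mol too low relative to the separated molecules.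

Next question: how much of the number belongs to the method? One set of structures, the saddle point and the minima on both sides as optimised at B3LYP-D3(BJ)/def2-SVP, gives a barrier in electronic energy above the separated molecules in the gas phase of 13.1 kcal/mol at B3LYP-D3(BJ)/def2-SVP, 10.9 kcal/mol at B3LYP-D3(BJ)/6-31G(d), 18.2 kcal/mol at M06-2X/6-311+G(d,p), 17.4 kcal/mol at ωB97X-D/6-311+G(d,p) and 16.8 kcal/mol at ωB97M-V/def2-TZVP. And what does each swap do on its own? Set against B3LYP-D3(BJ)/def2-SVP, B3LYP-D3(BJ)/6-31G(d)//B3LYP-D3(BJ)/def2-SVP lowers the barrier, counted from the separated molecules, by 2.2 kcal/mol; both barriers are in electronic energy in the gas phase. Next, set against B3LYP-D3(BJ)/def2-SVP, M06-2X/6-311+G(d,p)//B3LYP-D3(BJ)/def2-SVP raises the barrier, counted from the separated molecules, by 5.1 kcal/mol; both barriers are in electronic energy in the gas phase. Then, set against B3LYP-D3(BJ)/def2-SVP, ωB97X-D/6-311+G(d,p)//B3LYP-D3(BJ)/def2-SVP raises the barrier, counted from the separated molecules, by 4.3 kcal/mol; both barriers are in electronic energy in the gas phase.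

What remains to ask about is a continuum around the molecules. At B3LYP-D3(BJ)/def2-SVP, in electronic energy, a conductor-like polarizable continuum model of toluene in place of the gas phase moves the barrier, counted from the separated molecules, by 0.9 kcal/mol: the two values count as about the same. Beside it, at B3LYP-D3(BJ)/def2-SVP, in electronic energy, the SMD (solvation model based on density) continuum model of toluene in place of the gas phase raises the barrier, counted from the separated molecules, by 1.8 kcal/mol. For the other solvent, at B3LYP-D3(BJ)/def2-SVP, in electronic energy, a conductor-like polarizable continuum model of acetonitrile in place of the gas phase raises the barrier, counted from the separated molecules, by 1.7 kcal/mol. Beside that, at B3LYP-D3(BJ)/def2-SVP, in electronic energy, the SMD (solvation model based on density) continuum model of acetonitrile in place of the gas phase raises the barrier, counted from the separated molecules, by 1.9 kcal/mol.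

Where does the step lead? The path ends in a -77.2 kcal/mol reaction energy in electronic energy between the minima at the two ends of the path at ωB97M-V/def2-TZVP//B3LYP-D3(BJ)/def2-SVP in the gas phase. The step also carries a -71.3 kcal/mol reaction energy in electronic energy between the minima at the two ends of the path at B3LYP-D3(BJ)/def2-SVP in the gas phase. It comes to a -81.9 kcal/mol reaction energy in electronic energy between the separate, relaxed molecules of the two sides at ωB97M-V/def2-TZVP//B3LYP-D3(BJ)/def2-SVP in the gas phase. The blind forecast of -65.0 kcal/mol for the reaction energy in electronic energy between the separate, relaxed molecules of the two sides at ωB97M-V/def2-TZVP//B3LYP-D3(BJ)/def2-SVP in the gas phase turned out 16.9 kcal/mol too high.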